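Question: for the step `C[C:1](N)=[C:4](C)C.C[C:2](=O)[NH2:3]>>C[C:2](=O)[C@@:1](C)(N)[C:4](C)(C)[NH2:3]`, how high is the barrier, and how far does the number differ from level to level?

The ring in which the bonds change has four atoms at the saddle point: C1, C2, N3 and C4. C1 and C4 are the two carbons of the double bond in `C[C:4](C)=[C:1](C)N`; C1 carries the amino group and one methyl group, and C4 carries two methyl groups. C2 and N3 are the carbonyl carbon and the nitrogen of the amide `C[C:2]([NH2:3])=O`. C2-C1 forms, N3-C4 forms and C2-N3 breaks. C1-C4 drops to a single bond. The product `C[C:2](=O)[C@@:1](C)(N)[C:4](C)(C)[NH2:3]` carries the acetyl group on C1 and a second amino group on C4.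

The saddle point and the minima on both sides were optimised at B3LYP-D3(BJ)/def2-SVP, and each other level here is a single point on those geometries. How high is the barrier at the geometry's own level? Barriers are counted from the separated molecules; unless something else is named they are given in electronic energy, in the gas phase, at B3LYP-D3(BJ)/def2-SVP. The calculation gives the step a 50.4 kcal/mol barrier in electronic energy above the separated molecules at B3LYP-D3(BJ)/def2-SVP in the gas phase.

What does M06-2X/def2-TZVP give for this saddle point? As a single point, this level assigns the step a 55.8 kcal/mol barrier in electronic energy above the separated molecules at M06-2X/def2-TZVP//B3LYP-D3(BJ)/def2-SVP in the gas phase. How large is the shift? In electronic energy in the gas phase, the change from B3LYP-D3(BJ)/def2-SVP to M06-2X/def2-TZVP//B3LYP-D3(BJ)/def2-SVP raises the barrier, counted from the separated molecules, by 5.5 kcal/mol.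

The remaining level is ωB97M-V/def2-TZVP. Its single point on the same structures yields a 53.8 kcal/mol barrier in electronic energy above the separated molecules at ωB97M-V/def2-TZVP//B3LYP-D3(BJ)/def2-SVP in the gas phase. And the shift here? In electronic energy in the gas phase, the change from B3LYP-D3(BJ)/def2-SVP to ωB97M-V/def2-TZVP//B3LYP-D3(BJ)/def2-SVP raises the barrier, counted from the separated molecules, by 3.5 kcal/mol.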